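I start with what is drawn. One partner is `[H]/N=[CH:5]\[O:9]C`. Its carbon C5 carries one hydrogen, a double bond to an imine nitrogen, and the oxygen O9. O9 bears a methyl group on its other side. The second partner is `N=[C:7]=[N:4]N`. Its carbon C7 stands between two nitrogens and is drawn with a double bond to each. One of these nitrogens is N4, and N4 bears an amino group. The other nitrogen carries only a hydrogen.

Now the product, `[H]/N=[C:7](/[N:4](N)/[CH:5]=N\[H])[O:9]C`. N4 is joined to C5 there, so N4-C5 forms. O9 is joined to C7, so C7-O9 forms. C5 has given up its oxygen, so C5-O9 breaks. The methoxy group has changed carbons, and N4 has taken its place. N4, C5, O9 and C7 are the reacting atoms, and they make a ring of four atoms at the transition state.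

What would one expect from this alone? The forecaster reasoned that C5 should be the carbon open to attack, since it carries a nitrogen and an oxygen. The forecaster thought N4 would be the attacking atom, since it has a lone pair and an amino group beside it. It reasoned that N4 would bind to C5 before the methoxy oxygen leaves that carbon. The forecaster expected the oxygen to let go and swing over to C7 only beyond the saddle. It reasoned that the transition state should therefore be late. The forecaster pictured two stages on one path, an addition and then a transfer. For the height, the forecaster argued that both partners would have to distort in a four-membered arrangement without help from acid or base, and it thought the amino group on N4 would ease the climb.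

I need conventions before I follow the path. On bonds: by bond order is meant the Wiberg bond order in the IAO basis. On energies: unless something else is named, an energy here is an electronic energy at B3LYP-D3(BJ)/def2-SVP in the gas phase, and a barrier is counted from the complex of the two partners.

I walk from the reactant end. I look at the three ring bonds near the top of the climb. 25% into the stretch of the path in which the bonds change, the electronic energy at B3LYP-D3(BJ)/def2-SVP in the gas phase stands at 47.9 kcal/mol above the complex of the two partners; N4-C5 is 1.72 Å long (bond order 0.51), C7-O9 is 2.01 Å long (0.21), C5-O9 is 1.55 Å long (0.72).

Where is the saddle? The transition state lies at 30% of the stretch of the path in which the bonds change. On its character, the blind forecast that the transition state would be late does not hold: judged by how far the bond changes have come, the transition state is central.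

How high is it? The path's own top is a barrier in electronic energy above the complex of the two partners at B3LYP-D3(BJ)/def2-SVP in the gas phase that comes to 49.7 kcal/mol. A single-point check on the same geometry yields a barrier in electronic energy above the complex of the two partners at ωB97M-V/def2-TZVP//B3LYP-D3(BJ)/def2-SVP in the gas phase that comes to 51.3 kcal/mol. The blind forecast of 29.0 kcal/mol for the barrier in electronic energy above the complex of the two partners at B3LYP-D3(BJ)/def2-SVP in the gas phase was 20.7 kcal/mol too low.

Next I ask where each bond has its midpoint. N4-C5 reaches half of its change at 27% of the stretch of the path in which the bonds change. C5-O9 reaches half of its change at 33% of that stretch. C7-O9 reaches half of its change at 38% of that stretch. As for the sequence, the blind forecast that N4-C5 would change before C5-O9 along the path has the numbers leaning in its favour: they put N4-C5 ahead, though not by enough on every measure for a firm call. One comparison at the saddle is given: at the transition state, N4-C5 is further along than C7-O9.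

Does the path pause anywhere? The blind forecast that the path would run in two stages does not hold: along the path the bonds change in one stage.

I go to the product end and look at the same three bonds again. 99% into the stretch of the path in which the bonds change, the electronic energy at B3LYP-D3(BJ)/def2-SVP in the gas phase stands at 6.1 kcal/mol below the complex of the two partners; N4-C5 is 1.43 Å long (bond order 1.00), C7-O9 is 1.38 Å long (0.97), C5-O9 is 2.47 Å long (0.02).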